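The ring in which the bonds change holds five atoms, labelled in the reaction as drawn, `C/[N+:4]([O-:8])=[CH:9]/c1cccc(C#N)c1.c1coc([C:6]#[CH:2])n1>>C[N:4]1[O:8][C:6](c2ncco2)=[CH:2][C@@H:9]1c1cccc(C#N)c1`: C9, N4 and O8 sit in one partner, C2 and C6 in the other. As drawn, from left to right, this step is a 1,3-dipolar cycloaddition of a nitrone to an alkyne. In `C/[N+:4]([O-:8])=[CH:9]/c1cccc(C#N)c1`, N4 carries a methyl group and a formal positive charge, O8 carries a formal negative charge, and C9, double-bonded to N4, carries one hydrogen and a benzene ring with a cyano group in the meta position. In `c1coc([C:6]#[CH:2])n1`, C2 and C6 are joined by a triple bond: C2 is the terminal carbon with one hydrogen, and C6 carries an oxazole ring through the ring carbon that lies between its oxygen and its nitrogen. Two bonds form, C9-C2 and O8-C6. C9-N4 drops to a single bond. C2-C6, triple in the alkyne, is drawn double in `C[N:4]1[O:8][C:6](c2ncco2)=[CH:2][C@@H:9]1c1cccc(C#N)c1`, where N4, O8, C6, C2 and C9 make up one ring. In that ring N4 keeps the methyl group, C9 the benzene ring and C6 the oxazole ring. The drawing leaves open where the transition state lies, how high it stands and in what order the two new bonds change.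

An energy scale is needed next: energies are given in electronic energy at B3LYP-D3(BJ)/def2-SVP in the gas phase and a barrier is counted from the complex of the two partners, unless something else is named. For the bonds, bond orders are Wiberg bond orders in the IAO basis. The atoms to watch along the path are C9 with C2, and O8 with C6. The point at 25% of the stretch of the path in which the bonds change has an electronic energy at B3LYP-D3(BJ)/def2-SVP in the gas phase of 17.1 kcal/mol above the complex of the two partners, with 2.29 Å for C9-C2 (bond order 0.20), 2.32 Å for O8-C6 (0.15). Where does the transition state lie? The transition state is reached at 40% of the stretch of the path in which the bonds change. How high does it stand? The calculation finds a 19.7 kcal/mol barrier at B3LYP-D3(BJ)/def2-SVP in the gas phase, in electronic energy, above the complex of the two partners. Beside it stands a 21.3 kcal/mol barrier at ωB97M-V/def2-TZVP//B3LYP-D3(BJ)/def2-SVP in the gas phase, in electronic energy, above the complex of the two partners. How far have the two forming bonds come at the transition state, taken as a pair? The two forming bonds have made 33% of their change in bond order at the transition state, on average: by that measure (under 40% early, over 60% late) it is early; where it lies on the way, in per cent of the stretch, is another measure. Do C9-C2 and O8-C6 change together or one after the other? Along the path O8-C6 lags behind C9-C2. C9-C2 is half changed at 45% of the stretch of the path in which the bonds change, and O8-C6 is half changed at 62% of that stretch. The path runs in one stage. Attention returns to the distances C9-C2 and O8-C6. The point at 76% of the stretch of the path in which the bonds change has an electronic energy at B3LYP-D3(BJ)/def2-SVP in the gas phase of 0.7 kcal/mol below the complex of the two partners, with 1.63 Å for C9-C2 (bond order 0.88), 1.80 Å for O8-C6 (0.69). The path goes on beyond the point at 76% of that stretch: the energy there is still 34.4 kcal/mol above the minimum at the product end of the path. The step has a -35.1 kcal/mol reaction energy at B3LYP-D3(BJ)/def2-SVP in the gas phase, in electronic energy, between the minima at the two ends of the path.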